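Question: which bonds change in the step `COC(=O)[C:9]1=[C:4](C#N)[C@H:5]2O[C@@H:6]1[CH:1]=[CH:2]2>>COC(=O)[C:9]#[C:4]C#N.o1[cH:5][cH:2][cH:1][cH:6]1`, and where does this step stand in its class?

C9 carries the methyl ester group and C4 carries the cyano group, and a double bond joins these two carbons in the reactant. C4 is bonded to C5 and C9 is bonded to C6; C5 and C6 are the two bridgehead carbons, each holding one hydrogen and each bonded to the bridging oxygen.

As drawn, from left to right, this step is a retro-Diels-Alder loss of an alkyne from a 7-oxanorbornadiene to a furan.

The reactant `COC(=O)[C:9]1=[C:4](C#N)[C@@H:5]2[CH:2]=[CH:1][C@H:6]1O2` has a six-membered carbon ring spanned by one oxygen bridge. Its second double bond is C2-C1, and C1 and C2 each hold one hydrogen. Two molecules stand on the product side: the alkyne `COC(=O)[C:9]#[C:4]C#N`, with the ester group and the cyano group at the two ends of its carbon chain, and the furan `[cH:1]1[cH:2][cH:5]o[cH:6]1`, whose ring consists of the former bridging oxygen with C5, C2, C1 and C6. No pair of atoms unbonded in the reactant is bonded on the product side. C5-C4 breaks and C6-C9 breaks. C5-C2 rises to a double bond, C1-C6 rises to a double bond, C2-C1 drops to a single bond, and C9-C4 rises to a triple bond.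

Electronic energies in the gas phase are used throughout; both levels are run on one set of geometries, from B3LYP-D3(BJ)/def2-SVP; a reaction energy is the difference between the separate, relaxed molecules of the two sides. This step's reaction energy is 19.7 kcal/mol at B3LYP-D3(BJ)/def2-SVP and 15.9 kcal/mol at B3LYP-D3(BJ)/def2-TZVP; that is a shift of -3.8 kcal/mol. Among the 242 steps counted for this class, shifts run from -6.1 kcal/mol to -3.8 kcal/mol in eight cases of ten, with a median of -4.5 kcal/mol; this step is among those counted and lies at the upper end of that span. On a further step of the class, the reaction energy at B3LYP-D3(BJ)/def2-TZVP is estimated as the one at B3LYP-D3(BJ)/def2-SVP less 4.5 kcal/mol, give or take 1.6 kcal/mol, that span's farthest reach from its median; that margin is on the change of level alone. This step by the rule: 19.7 kcal/mol less 4.5 kcal/mol comes to 15.2 kcal/mol, where B3LYP-D3(BJ)/def2-TZVP gives 15.9 kcal/mol, 0.7 kcal/mol away, inside the margin. With the geometries unchanged, a better level, ωB97M-V/def2-TZVP, gives this step a reaction energy of +24.2 kcal/mol.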